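How does the step `C=[CH:7][N:3]=[C:8]=O>>C=[C:7]=[N:3][CH:8]=O` run, and how high is its barrier?

Let us begin with what the drawing shows, before any calculation comes in. On the left, C7 carries a single hydrogen, H7. C7 is double-bonded to a methylene end and single-bonded to N3. N3 belongs to the isocyanate group, where it is double-bonded to C8, and C8 is double-bonded to the oxygen. C8 carries no hydrogen on this side.

On the right, the former H7 sits on C8, and C8 now bears the oxygen as a formyl group. C7 has lost its hydrogen and stands between the methylene carbon and N3, with a double bond to each. Compare the two sides and the list of changes is short. C8-H7 forms and C7-H7 breaks. C7-N3 rises to a double bond, and N3-C8 drops to a single bond. The hydrogen thus moves from one carbon to another carbon across N3, and the reacting atoms form a ring of four atoms at the transition state.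

Now, what would one expect from these structures alone? The forecaster judged four-centre hydrogen shifts to be among the hardest steps a single molecule can take. It reasoned that the migrating hydrogen could not point its one orbital well at both carbons at once. It also reasoned that the cumulated system would have to bend sharply at N3 and at C8 to receive the hydrogen. No lone pair was expected to be placed to relay the hydrogen, and the vinyl group was expected to offer only a weak allylic effect. The forecaster inferred a figure for the barrier from all this.

The forecaster then turned to the product. It reasoned that the ketenimine would be less stable than the isocyanate, and that the step should be clearly endothermic. The forecaster concluded that the transition state would therefore lie late, with the hydrogen already close to C8.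

The forecaster argued that C8 and N3 would have to bend before the new bond could form, so that C7-H7 should change before C8-H7. With no intermediate in view, the path was expected to run as one continuous stage.

With those expectations set out, we can walk the path from the reactant end towards the product end. In what follows, energies are given in electronic energy at B3LYP-D3(BJ)/def2-SVP in the gas phase, unless something else is named, and a barrier is counted from the minimum at the reactant end of the path. Charges are IAO charges and bond orders are Wiberg bond orders in the IAO basis.

Begin with H7 and its distance to each of the two carbons: at 3% of the stretch of the path in which the bonds change the electronic energy at B3LYP-D3(BJ)/def2-SVP in the gas phase is 50.9 kcal/mol above the minimum at the reactant end of the path, with C8-H7 at 1.78 Å (bond order 0.04), C7-H7 at 1.14 Å (0.86). Then look at the same pair of contacts again: at 54% of that stretch the energy is 85.2 kcal/mol, with C8-H7 at 1.39 Å (bond order 0.43), C7-H7 at 1.50 Å (0.38).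

At 54% of that stretch the path is not yet at its end: the energy there lies 57.4 kcal/mol above the minimum at the product end of the path. The step carries a 27.8 kcal/mol reaction energy in electronic energy between the minima at the two ends of the path at B3LYP-D3(BJ)/def2-SVP in the gas phase.

So where on the path is the top, and how high is it? The transition state comes at 57% of the stretch of the path in which the bonds change. For the height of that saddle point, the calculation gives an 85.4 kcal/mol barrier in electronic energy above the minimum at the reactant end of the path at B3LYP-D3(BJ)/def2-SVP in the gas phase. Beside it stands an 83.5 kcal/mol barrier in electronic energy above the minimum at the reactant end of the path at ωB97M-V/def2-TZVP//B3LYP-D3(BJ)/def2-SVP in the gas phase. The blind forecast of 62.0 kcal/mol for the barrier in electronic energy above the minimum at the reactant end of the path at B3LYP-D3(BJ)/def2-SVP in the gas phase lies 23.4 kcal/mol under the calculated value. Turning to where the saddle point sits, the blind forecast that the transition state would be late does not hold: judged by how far the bond changes have come, the transition state is central.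

Do the two bonds to H7 change together, or one after the other? C7-H7 reaches half of its change at 47% of the stretch of the path in which the bonds change, and C8-H7 reaches half of its change at 55% of that stretch. As to the sequence, the blind forecast that C7-H7 would change before C8-H7 along the path has the numbers leaning in its favour: they put C7-H7 ahead, though not by enough on every measure for a firm call.

One question remains: how many stages does the path have? The forecast that the path would run in one stage holds: the path has a single stage.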